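In `FC(F)[C:7](CCCC/[CH:5]=[CH:6]/[CH:1]=[CH2:3])=[CH2:8]>>FC(F)[C@@:7]12CCCC[C@H:5]1[CH:6]=[CH:1][CH2:3][CH2:8]2` the bonds to be made are C3-C8 and C5-C7, and the double bonds to be given up are C3-C1, C6-C5 and C8-C7.

As drawn, from left to right, this step is an intramolecular Diels-Alder reaction.

What is the starting molecule? It is an open chain with no ring in it. At one end stand four carbons in a row, C3, C1, C6 and C5, with double bonds C3-C1 and C6-C5 and a single bond C1-C6 between them. At the other end stands the double bond C8-C7.

What sits at the reacting atoms? C3 and C8 are both terminal methylene carbons, bearing two hydrogens each. C1 and C6 bear one hydrogen each. C5 bears one hydrogen and the tether. C7 bears no hydrogen: it carries the difluoromethyl group and the tether.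

What links the two ends? A tether of four methylene groups runs from C5 to C7, and these two atoms are the ones that a new bond joins.

How do the bonds change? C3-C8 forms between the two methylene ends, and C5-C7 forms between the two tether carbons. C3-C1, C6-C5 and C8-C7 each drop to a single bond, and C1-C6 rises to a double bond.

What is new in the product? A six-membered ring runs through C5, C6, C1, C3, C8 and C7, and the tether closes another six-membered ring on the shared bond C5-C7. C7 now bears four carbons, including that of the difluoromethyl group, and C5 keeps its hydrogen.

Counted from the reactant at its lowest located minimum: electronic energies, gas phase, geometries from B3LYP-D3(BJ)/def2-SVP throughout.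

Between M06-2X/def2-TZVP and ωB97M-V/def2-TZVP this step's barrier moves by +0.8 kcal/mol: from 29.5 kcal/mol to 30.3 kcal/mol.

Of its class 329 steps are computed alike: for them that move has a median of +0.2 kcal/mol, and eight of ten lie between -0.2 kcal/mol and +0.7 kcal/mol: this step lies over the upper end of that span.

Between M06-2X/def2-TZVP and ωB97M-V/def2-TZVP the class's median move is small, +0.2 kcal/mol: on a next step of this class computed alike it is the allowance that counts: 0.5 kcal/mol around the barrier at M06-2X/def2-TZVP with the median added, as in eight of ten or more of these steps.

For this step the sum is 29.7 kcal/mol and the barrier at ωB97M-V/def2-TZVP 30.3 kcal/mol: 0.6 kcal/mol apart, outside the allowance.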